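`C[N+:2](=[CH2:3])[N-:8]C(=O)C(F)(F)F.CO[CH:6]=[CH2:5]>>CO[C@H:6]1[CH2:3][N:2](C)[N:8](C(=O)C(F)(F)F)[CH2:5]1`

`C[N+:2](=[CH2:3])[N-:8]C(=O)C(F)(F)F.C[CH:6]=[CH2:5]>>C[N:2]1[CH2:3][C@@H:6](C)[CH2:5][N:8]1C(=O)C(F)(F)F`

Each of the two reactions drawn here, read from left to right, is a 1,3-dipolar cycloaddition of an azomethine imine to an alkene.

What stays the same in the methoxy member and the methyl member is the azomethine imine. In it, N2 carries a methyl group and a positive formal charge and is double-bonded to the methylene carbon C3. N2 is also bonded to N8, which carries a negative formal charge and a trifluoroacetyl group. The partner in each reaction is an alkene whose double bond joins C6 to C5, and C5 is an unsubstituted methylene end. In both members two bonds form, C3-C6 and N8-C5, and no bond breaks outright. C3-N2 drops to a single bond, and so does C6-C5. The one group that is changed stands on C6: the methoxy member has a methoxy group, attached through its oxygen, and the methyl member has a methyl group. This group therefore sits directly on an atom that acquires a new bond, C3-C6. Each product is a neutral, saturated ring of five atoms with two adjacent nitrogens. In that ring, N2 retains its methyl group and N8 its trifluoroacetyl group, while the varied group stands on C6, the ring carbon between the methylene carbons C3 and C5.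

The numbers compared are electronic energies in the gas phase; two barriers that lie 1.0 kcal/mol or less apart count as too close to call; the two barriers have the same kind of zero: the separated molecules; the geometries come from B3LYP-D3(BJ)/def2-SVP for both levels.

At B3LYP/def2-SVP the calculation gives 19.8 kcal/mol for the methoxy member and 15.1 kcal/mol for the methyl member: the methyl member has the lower barrier, by 4.7 kcal/mol.

The methoxy member's barrier stands at 11.2 kcal/mol and the methyl member's at 6.6 kcal/mol at B3LYP-D3(BJ)/def2-SVP, a gap of 4.6 kcal/mol with the methyl member as the lower.

The methoxy member's barrier moves by -8.6 kcal/mol from B3LYP/def2-SVP to B3LYP-D3(BJ)/def2-SVP, the methyl member's by -8.5 kcal/mol; with its sign, as the methyl member's barrier less the methoxy member's, the gap reads -4.7 kcal/mol and then -4.6 kcal/mol: a move of 0.1 kcal/mol.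

Over 105 counted pairs, made of 134 reactions of this class, the same change of level moves a barrier by 9.3 kcal/mol in the median and a pair's gap by 0.8 kcal/mol, sizes without sign; eight of ten gaps move by 1.3 kcal/mol or less; 74 of the pairs have a gap that is called at B3LYP/def2-SVP: at B3LYP-D3(BJ)/def2-SVP the order is kept in 65 of these, turned round in none and too close to call in 9; this pair is among those counted.

When a further pair of the class is taken up, what the gap is at B3LYP/def2-SVP serves as the estimate at B3LYP-D3(BJ)/def2-SVP, and eight of ten stay within 1.3 kcal/mol of that; the barriers themselves move at least twice as far: 9.3 kcal/mol in the median against 0.8 kcal/mol; the 1.3 kcal/mol comes from the spread of the gaps' moves and says nothing of the error of either level.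

With 0.1 kcal/mol, the move of this pair's gap lies within the allowance of 1.3 kcal/mol; the pair's order holds: the methyl member has the lower barrier at B3LYP/def2-SVP and at B3LYP-D3(BJ)/def2-SVP.

How often such an estimate holds was counted on some computed cases of the class; for further cases it may hold less often.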